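Two benzene rings sit at the ends of case A, `[O:4]=[C:5](C(Nc1cc(c(OCC(=O)O)cc1)F)=[O:2])[NH:3][c:1]1c(Cl)ccc[cH:6]1`, joined by a chain of two bonded carbonyl carbons with a nitrogen on each. The ring on N3 bears a chlorine beside C1 and a hydrogen at C6. The far ring bears a fluorine, and beside that fluorine an ether oxygen leading through a methylene to a carboxylic acid. Case B, `[NH:8]([c:13]1[cH:11]cc(cc1Cl)O)[C:9]([CH2:12]Oc1ccccc1C(C)(C)C)=[O:14]`, also has two benzene rings, here joined through an ether oxygen, the methylene C12, the carbonyl carbon C9 and N8. Its ring on N8 bears a chlorine beside C13 and a hydroxyl opposite C13, and the other ring bears a tert-butyl group beside the ether oxygen.

The step, each time, is a rotation around the bond from carbon to nitrogen of an N-aryl amide. Both moving bonds join a carbonyl carbon to a nitrogen that holds a hydrogen and a ring with a chlorine beside the point of attachment. The neural network potential OrbMol v2 produced both geometries and energies. The drawings part at the carbonyl carbon: C5 is bonded to a second carbonyl carbon, whose oxygen is O2, and C9 is bonded to the methylene C12. The potential mimics ωB97M-V in def2-TZVPD. Take case A first. The scale is gas-phase electronic energy, from the first minimum. The path runs over a saddle point 25.6 kcal/mol above the start for case A. One starting conformer of each molecule was followed. The step of case A ends 8.3 kcal/mol above its start, and that leaves 17.3 kcal/mol for the reverse step of case A. C1 and H3 of case A trade places: C1 is on the side of O4 in the form it leaves, H3 in the form it reaches. The dihedral angle O4-C5-N3-H3 of case A reads 57° at the saddle point, against about 180° in the form it leaves and about 0° in the form it reaches. C5-N3 of case A reads 1.43 Å at the transition state, against 1.34 Å in the form it leaves and 1.35 Å in the form it reaches. The total of the bond angles around N3 of case A reads about 340° at the saddle, against 360° in the form it leaves and 359° in the form it reaches. H3···O2 of case A is 2.1 Å in the form it leaves, 3.4 Å in the transition structure and 3.8 Å in the form it reaches. The group joined through N3-C1 of case A turns as well: in the form it leaves the twist about N3-C1 (zero when flat) of case A is about 5°, at the saddle point about 35°, in the form it reaches about 55°.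

Now turn to the ether-linked molecule. The climb here crosses a saddle point 15.2 kcal/mol above the start for case B. The second minimum of case B sits 2.6 kcal/mol above the first, which gives a barrier of 12.6 kcal/mol for the way back of case B. The side of O14 of case B is held by C13 in the form it leaves and by H8 in the form it reaches. The torsion O14-C9-N8-H8 of case B is about 175° in the form it leaves, 66° at the saddle point and about 0° in the form it reaches. C9-N8 of case B moves from 1.37 Å through 1.44 Å in the transition structure to 1.37 Å. At the transition state the sum of the three bond angles at N8 of case B comes to about 340°; it is 360° in the form it leaves and 360° in the form it reaches. N8-C13 of case B turns as well on the way: the departure from flat about N8-C13 of case B moves from about 15° through about 20° at the saddle to about 75°. A single transition state was found for each molecule, and more may exist. C9-O14 of case B reads 1.19 Å at the transition state, against 1.21 Å in the form it leaves and 1.21 Å in the form it reaches. From case B to case A the barrier goes up by 10.4 kcal/mol. Each drawing carries its own ring groups and its own neighbour at the carbonyl carbon. These are different molecules, so a gap in barrier need not come from the axis alone.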